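A: On seeing `[H]/N=C1\NC(=O)NC1=C`, the forecaster thought of a five-membered ring being torn into two fragments. One fragment would be a three-membered ring, the other a small cumulene.

B: The drawn structures say as much. The whole step is `[H]/N=[C:4]1\N[C:1](=O)[NH:7][C:6]1=C>>C=[C:6]=[NH:7].[H]/N=[c:4]1\[nH][c:1]1=O`. C4-C6 breaks, N7-C1 breaks, and C1-C4 forms, so C1, C4 and the nitrogen between them are left as a ring of three atoms in `[H]/N=c1\[nH]c1=O`, and C6 and N7 belong to `C=C=N`. What did the forecaster make of the energy?

A: The forecaster reasoned that the three-membered product would be very costly. It reasoned that the other fragment would give back hardly any of that cost. The forecaster argued that the delocalisation in the reactant ring would be gone at the transition state. The forecaster held that the neighbouring nitrogen and the carbonyl group could only soften the barrier.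

B: And the geometry?

A: The forecaster inferred that products so costly should give a late transition state. Both breaking bonds were expected to be well stretched. The forecaster pictured the carbon-carbon one as the longer of the two, since it thought that this contact should be almost gone before the new bond could close.

B: Then the geometry at the saddle point, where the reacting atoms make a ring of four. The calculation gives lengths of 1.74 Å for C1-C4 and 2.46 Å for C4-C6 and 1.51 Å for N7-C1 at the transition state.

A: How far has each bond changed?

B: A word on the measure: bond orders are Wiberg bond orders in the IAO basis and charges are IAO charges, at B3LYP-D3(BJ)/def2-SVP on the data set's geometries. On the two breaking bonds: the bond order of C4-C6 at the transition state, 0.16, is smaller than that of N7-C1, 0.80. In shares of the change, C4-C6 has made 84% of its change in bond order at the transition state, and N7-C1 has made 27% of its change in bond order.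

A: And the new bond?

B: For that one, C1-C4 has made 56% of its change in bond order. Over all three, on average the three forming and breaking bonds stand at 56% of their change in bond order. The calculation also gives a synchronicity of 0.74 at the transition state.

A: Now the energies. What is the convention?

B: For all that comes next, barriers are counted from the reactant as the data set optimised it on its own; unless something else is named they are given in electronic energy, in the gas phase, at B3LYP-D3/TZVP. The energies are the RGD1 data set's own, at B3LYP-D3/TZVP; the set assigned the saddle point to this reaction with a trained classifier and reports no path followed from it at a DFT level; bond orders and charges are ours, at B3LYP-D3(BJ)/def2-SVP on the data set's geometries.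

A: How high is the climb?

B: The calculation gives a 131.4 kcal/mol barrier in electronic energy at B3LYP-D3/TZVP in the gas phase (above the reactant as the data set optimised it on its own).

A: And the two fragments against the ring?

B: There the calculation gives a reaction energy of 90.9 kcal/mol in electronic energy at B3LYP-D3/TZVP in the gas phase (between the molecules of the two sides, each as the data set optimised it on its own). For the way back it gives a reverse barrier of 40.5 kcal/mol in electronic energy at B3LYP-D3/TZVP in the gas phase (above the separate products, each as the data set optimised it on its own).

A: Then the verdicts, item by item. The barrier to begin with.

B: On the height: the blind forecast of 68.0 kcal/mol for the barrier in electronic energy at B3LYP-D3/TZVP in the gas phase (above the reactant as the data set optimised it on its own) came out 63.4 kcal/mol too low.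

A: The look of the transition state?

B: On its position: the blind forecast that the transition state would be late does not hold: the saddle point is central.

A: And the two breaking bonds?

B: On the carbon-carbon distance: the blind forecast of 2.25 Å for C4-C6 at the transition state came out 0.21 Å too short. On the nitrogen-carbon distance: the forecast of 2.05 Å for N7-C1 came out 0.54 Å too long.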